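Let us begin with what the forecaster has in front of it: the two structures, the bonds that change, the level, the medium and the question asked. It has no number of the calculation, and for the moment we set those aside as well. We put the step on the board: `[N-]=[N+:7]=[N-:8].CC(=O)[C:3]1=[CH:6]C(=O)C=CC1=O>>C/C([O-])=[C:3]1\C(=O)C=CC(=O)[C@@H:6]1[N:8]=[N+:7]=[N-]`.

The step drawn here, read from left to right, is a conjugate addition to an unsaturated carbonyl compound.

Partner A is `[N-]=[N+:7]=[N-:8]`, which bears N7 and N8, and partner B is `CC(=O)[C:3]1=[CH:6]C(=O)C=CC1=O`, which bears C3 and C6.

Let us read the drawing slowly. Partner A is a chain of three nitrogens with one negative charge overall, and N8 is one of its two ends. Partner B is a six-membered ring with two ring carbonyls and two ring double bonds. One of those double bonds joins C3 to C6. C6 bears one hydrogen and is bonded to a ring carbonyl carbon. C3 bears the acetyl group and is bonded to the other ring carbonyl carbon.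

Now the right side of the arrow. N8 is bonded to C6, and N8-C6 is the new bond. No bond is drawn as breaking. C6-C3 drops to a single bond. C3 now has a double bond to the acetyl carbon, and the oxygen on that carbon carries the negative charge.

How does somebody with just this drawing reason? The forecaster reasoned that C6 would be activated twice over, by the ring carbonyl next to it and by the acetyl group on C3, but it picked the wrong ring carbonyl: the one that activates C6 is bonded to C3. It reasoned that the developing negative charge should spread over the acetyl oxygen and a ring carbonyl at once. The forecaster thought that such a position should have a very low-lying empty orbital. The forecaster judged the azide anion to be a soft and compact nucleophile. The forecaster argued that the barrier should depend on how readily the alkene accepts a nucleophile and how much the anion must reorganize to reach it. From the structures one would expect this acceptor to take up the anion readily. The forecaster expected a transition state that should resemble the reactants, an early one. The forecaster pictured the forming N8-C6 bond as still long at that point.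

Now we turn to the calculation, and we take the energies first. The level is PBE0-D3(BJ)/def2-TZVP//B3LYP-D3(BJ)/ma-def2-SVP (with p functions on hydrogen) in a conductor-like polarizable continuum model of dimethyl sulfoxide, the energies are given in enthalpy and a barrier is counted from the separated molecules, unless something else is named; the geometries were optimised in that medium too.

The saddle point of this step stands at a 0.2 kcal/mol barrier at PBE0-D3(BJ)/def2-TZVP//B3LYP-D3(BJ)/ma-def2-SVP (with p functions on hydrogen) in a conductor-like polarizable continuum model of dimethyl sulfoxide, in enthalpy, above the complex of the two partners. The same point carries a -5.6 kcal/mol barrier at PBE0-D3(BJ)/def2-TZVP//B3LYP-D3(BJ)/ma-def2-SVP (with p functions on hydrogen) in a conductor-like polarizable continuum model of dimethyl sulfoxide, in enthalpy, above the separated molecules. The blind forecast of 6.0 kcal/mol for the barrier in enthalpy above the separated molecules at PBE0-D3(BJ)/def2-TZVP//B3LYP-D3(BJ)/ma-def2-SVP (with p functions on hydrogen) in a conductor-like polarizable continuum model of dimethyl sulfoxide turned out 11.6 kcal/mol too high.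

The separated molecules first bind to a complex that lies 5.8 kcal/mol below them; the saddle point lies above that complex and below the separated molecules: hence the minus sign.

Going on to the product, we write down a reaction energy of -13.3 kcal/mol at PBE0-D3(BJ)/def2-TZVP//B3LYP-D3(BJ)/ma-def2-SVP (with p functions on hydrogen) in a conductor-like polarizable continuum model of dimethyl sulfoxide, in enthalpy, between the separate, relaxed molecules of the two sides.

What do the partners pay to reach the geometry of the saddle point? The electronic distortion energy of partner A at B3LYP-D3(BJ)/ma-def2-SVP (with p functions on hydrogen) in a conductor-like polarizable continuum model of dimethyl sulfoxide, 0.9 kcal/mol, is smaller than that of partner B, 9.1 kcal/mol. Each distorted partner then meets the other, and on the board we note an electronic interaction energy of -14.0 kcal/mol between the two distorted partners at the transition state at B3LYP-D3(BJ)/ma-def2-SVP (with p functions on hydrogen) in a conductor-like polarizable continuum model of dimethyl sulfoxide.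

Now the frontier orbitals. For partner A we note the HOMO of partner A at -5.6 eV at B3LYP-D3(BJ)/ma-def2-SVP (with p functions on hydrogen) and the LUMO of partner A at 1.3 eV at B3LYP-D3(BJ)/ma-def2-SVP (with p functions on hydrogen). For partner B we note the HOMO of partner B at -7.6 eV at B3LYP-D3(BJ)/ma-def2-SVP (with p functions on hydrogen) and the LUMO of partner B at -4.1 eV at B3LYP-D3(BJ)/ma-def2-SVP (with p functions on hydrogen). Crossing between the two, the gap from the HOMO of partner A to the LUMO of partner B at B3LYP-D3(BJ)/ma-def2-SVP (with p functions on hydrogen), 1.5 eV, is smaller than the gap from the HOMO of partner B to the LUMO of partner A at B3LYP-D3(BJ)/ma-def2-SVP (with p functions on hydrogen), 8.9 eV.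

Next we ask how much charge crosses over and how far the bonds have come, and for both we need a convention: the bond orders are of Wiberg's kind, in the IAO basis and the charges are IAO charges, at B3LYP-D3(BJ)/ma-def2-SVP (with p functions on hydrogen). Partner A has given up 0.50 e of charge at the transition state, and partner B has taken up 0.50 e of charge at the transition state. At the attacking end the board shows -0.54 e on N8 at the reactant end of the path and -0.44 e on N8 at the transition state. At the other end of the new bond we have -0.07 e on C6 at the reactant end of the path and -0.03 e on C6 at the transition state.

Now the geometry of the saddle point. The optimised structure has N8-C6 at 1.98 Å. The forecast of 2.15 Å for N8-C6 turned out 0.17 Å too long. For comparison we write beside it N8-C6 at 1.52 Å at the product end of the path.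

Then the bond orders at the saddle point. We find a bond order of 0.41 for N8-C6 at the transition state, a bond order of 1.32 for C6-C3 and a bond order of 1.73 for N8-N7. N8-C6 has made 44% of its change in bond order. That brings us to the look of the saddle point: the blind forecast that the transition state would be early does not hold: this is a central transition state.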